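Start with what sits on the reacting atoms, as drawn in `CCC(=O)c1ccc([C:4]#[N+:5][S-:9])cc1.Br[C:1]#[CH:8]>>CCC(=O)c1ccc(-[c:4]2[n:5][s:9][cH:8][c:1]2Br)cc1`. C4 carries a benzene ring, and para to C4 on that ring stands a propanoyl group, a ketone carbonyl with an ethyl tail; that group carries no labels and is drawn the same on both sides. C4 is triple-bonded to N5, and N5 carries S9 as the end of a three-atom unit. The formal charges as drawn are a plus on N5 and a minus on S9. The other molecule, `[CH:8]#[C:1]Br`, is a two-carbon alkyne with a bromine on C1 and a hydrogen on C8.

As drawn, from left to right, this step is a 1,3-dipolar cycloaddition of a nitrile sulfide to an alkyne.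

Now the bonds, read off the labels. Two bonds form: C4-C1 is a new bond and S9-C8 is a new bond. So the bromine-bearing alkyne carbon is joined to the carbon of the three-atom unit, and the hydrogen-bearing alkyne carbon is joined to the sulfur. C4-N5 and C1-C8 are drawn as triple bonds on the left and as aromatic ring bonds on the right. No atom leaves either molecule, and no bond is drawn as broken. The product, `CCC(=O)c1ccc(-[c:4]2[n:5][s:9][cH:8][c:1]2Br)cc1`, has a new five-membered ring, an isothiazole, running C4, N5, S9, C8, C1 and back to C4, and it is drawn with no formal charges. On that ring C4 now bears the aryl group, C1 the bromine and C8 the hydrogen.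

In this class two molecules meet at the saddle point; level, geometries and harmonic frequencies: B3LYP-D3(BJ)/def2-SVP, gas phase; both barriers count from the separated molecules. The energy that vibrations keep at absolute zero, the zero-point energy, differs between starting point and saddle point: that difference is added. In electronic energy 9.2 kcal/mol, with zero-point energy 9.7 kcal/mol: this reaction's correction comes to +0.5 kcal/mol. Four in five of 337 counted reactions of the class show a correction from +0.3 kcal/mol to +0.8 kcal/mol, median +0.5 kcal/mol. What to try on a further reaction of the class: add 0.5 kcal/mol, allow a margin of 0.3 kcal/mol; at least four cases in five stayed inside that. Here: 9.2 kcal/mol plus 0.5 kcal/mol makes 9.7 kcal/mol, against 9.7 kcal/mol computed: 0.0 kcal/mol apart, inside the margin.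

How often such an estimate holds was counted on some computed cases of the class; for further cases it may hold less often.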